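`N#C[C:8]1=[C:6](C2CC2)[C@H:2]2O[C@@H:9]1[CH:5]=[CH:1]2`

Two bonds have to break in this step, C2-C6 and C9-C8, and no bond has to form between atoms that start apart. The reaction as drawn is `N#C[C:8]1=[C:6](C2CC2)[C@H:2]2O[C@@H:9]1[CH:5]=[CH:1]2>>N#C[C:8]#[C:6]C1CC1.o1[cH:2][cH:1][cH:5][cH:9]1`. As drawn, from left to right, this step is a retro-Diels-Alder loss of an alkyne from a 7-oxanorbornadiene to a furan.

The reactant is bicyclic, with an oxygen bridge across a six-membered carbon ring. Each of the two bonds joins a bridgehead carbon to one end of the C8-C6 double bond: C2 is bound to C6, and C9 to C8. C6 carries the cyclopropyl group and C8 the cyano group, and both groups stay where they are in the alkyne. The remaining carbons, C1 and C5, are joined by the second double bond of the reactant, and each is bound to a bridgehead carbon, C1 to C2 and C5 to C9. The oxygen is bound to C2 and to C9 and stays on them in the furan. Reading the two sides of the arrow against each other, C8-C6 rises to a triple bond, C2-C1 and C5-C9 rise to double bonds, and C1-C5 drops to a single bond.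

Open from the structures are the place of the transition state on the path, the state of C2-C6 and C9-C8 there, and the height of the barrier. Throughout, energies are given in electronic energy at B3LYP-D3(BJ)/def2-SVP in the gas phase, unless something else is named, and a barrier is counted from the minimum at the reactant end of the path. Likewise, the bond orders are of Wiberg's kind, in the IAO basis and the charges are IAO charges.

Where on the path does the transition state lie? As computed, the transition state comes at 48% of the stretch of the path in which the bonds change. What do C2-C6 and C9-C8 look like at that point? In the calculation, at 48% of the stretch of the path in which the bonds change the electronic energy at B3LYP-D3(BJ)/def2-SVP in the gas phase is 32.3 kcal/mol above the minimum at the reactant end of the path, with C2-C6 at 2.02 Å (bond order 0.46), C9-C8 at 2.29 Å (0.31). How far have the bond changes come there? Judged by how far the bond changes have come at the transition state, 60% on average (under 40% early, over 60% late), the transition state is central; the per cent of the stretch says where it lies on the way, which is another measure.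

How high is the barrier to loss of the alkyne? The calculation gives a barrier in electronic energy above the minimum at the reactant end of the path at B3LYP-D3(BJ)/def2-SVP in the gas phase that comes to 32.3 kcal/mol. Beside it stands a barrier in electronic energy above the minimum at the reactant end of the path at ωB97M-V/def2-TZVP//B3LYP-D3(BJ)/def2-SVP in the gas phase that comes to 39.6 kcal/mol. The path has a single stage.

Then the view turns again to C2-C6 and C9-C8. On the computed path, at 97% of the stretch of the path in which the bonds change the electronic energy at B3LYP-D3(BJ)/def2-SVP in the gas phase is 19.7 kcal/mol above the minimum at the reactant end of the path, with C2-C6 at 2.59 Å (bond order 0.07), C9-C8 at 2.74 Å (0.04). The point at 97% of that stretch is not the path's end: its energy stands 12.5 kcal/mol above the minimum at the product end of the path. The step carries a reaction energy of 7.2 kcal/mol in electronic energy between the minima at the two ends of the path at B3LYP-D3(BJ)/def2-SVP in the gas phase.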